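The diene shared by all four members, the diene `Cl[C:1]([CH:6]=[CH2:4])=[CH2:8]`, carries a chlorine on C1. C1 is bonded to the methylene end C8, and the other methylene end, C4, is bonded to C6. The partner is a six-membered ring with two carbonyl groups, and in the methylthio member it is drawn as `CSC1=CC(=O)[CH:7]=[CH:3]C1=O`. The reacting double bond is C3-C7. Each of its two carbons bears one hydrogen and is bonded to a carbonyl carbon. The varied group sits on the other double bond of the ring, on the carbon bonded to the carbonyl carbon that is itself bonded to C3. In every member, then, the varied group stands on neither C3 nor C7.

The members fall into two groups as drawn. In the methylthio member a sulfur is bonded to the ring. In the chloro member `O=C1C=CC(=O)C(Cl)=C1`, the bromo member `O=C1C=CC(=O)C(Br)=C1` and the fluoro member `O=C1C=CC(=O)C(F)=C1` a halogen is bonded to the same ring position.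

Two bonds form in every member, C4-C3 and C8-C7, and they close a new ring of six atoms: C3, C7, C8, C1, C6 and C4. As drawn, C6-C1 rises to a double bond, while C4-C6, C1-C8 and C3-C7 drop to single bonds. The methylthio member ends as `CSC1=CC(=O)[C@@H:7]2[CH2:8][C:1](Cl)=[CH:6][CH2:4][C@@H:3]2C1=O`, with the chlorine still on C1.

The forecaster reasoned that a quinone would react more readily as its lowest empty orbital dropped. The forecaster argued that density pulled from the ring through the two carbonyl groups would speed the reaction, and that density pushed back by conjugation would slow it. The forecaster thought that the sulfur lone pair would feed into the ring and partly offset the electron poverty at C3 and C7, and it expected that the methylthio member would have the highest barrier. All three halogens should activate by inductive withdrawal, yet each should also give some density back. The forecaster judged that fluorine would withdraw most strongly and would also back-donate most strongly, and that its net activation would be the weakest of the halogens. Chlorine and bromine should donate much less, and bromine should leave the reacting double bond slightly more electron-poor than chlorine. The forecaster expected that the barrier would be lowest for the bromo member, with the chloro member close behind and the fluoro member next.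

Here the level is ωB97M-V/def2-TZVP//B3LYP-D3(BJ)/def2-SVP in the gas phase, energies are told in electronic energy and a barrier is measured from the separated molecules, save where something else is named. Now the four barriers. The blind forecast that the barriers would rise in the order the bromo member, the chloro member, the fluoro member and the methylthio member stays open: the calculation does not settle it: in rising order of the barrier in electronic energy above the separated molecules at ωB97M-V/def2-TZVP//B3LYP-D3(BJ)/def2-SVP in the gas phase: the methylthio member, 12.9 kcal/mol, and the bromo member, 13.0 kcal/mol, and the chloro member, 13.1 kcal/mol, and the fluoro member, 13.4 kcal/mol, about the same. The spread within the series amounts to a range of 0.5 kcal/mol between the lowest and the highest value of the barrier in electronic energy above the separated molecules at ωB97M-V/def2-TZVP//B3LYP-D3(BJ)/def2-SVP in the gas phase in the series. Beside it stands a range of 1.0 kcal/mol between the lowest and the highest value of the barrier in electronic energy above the separated molecules at B3LYP-D3(BJ)/def2-SVP in the gas phase in the series.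

Does the reaction energy change from member to member along with the barrier? In rising order of the reaction energy in electronic energy between the separate, relaxed molecules of the two sides at ωB97M-V/def2-TZVP//B3LYP-D3(BJ)/def2-SVP in the gas phase: the fluoro member, -46.0 kcal/mol, and the bromo member, -45.9 kcal/mol, and the chloro member, -45.9 kcal/mol, about the same; the methylthio member, -42.8 kcal/mol.

The transition states remain to be examined, and for these by bond order is meant the Wiberg bond order in the IAO basis, by charge the IAO charge, at B3LYP-D3(BJ)/def2-SVP. Each has two forming bonds to compare. With sulfur on the ring, C8-C7 at the transition state of the methylthio member, 2.21 Å, is shorter than C4-C3, 2.29 Å. Among the halogens, C4-C3 at the transition state of the chloro member, 2.28 Å, is longer than C8-C7, 2.21 Å, and C8-C7 at the transition state of the bromo member, 2.21 Å, is shorter than C4-C3, 2.28 Å. With fluorine on the ring, C4-C3 at the transition state of the fluoro member, 2.31 Å, is longer than C8-C7, 2.19 Å.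

How are the charges on the reacting carbons distributed? On the diene side, the methylthio member has a charge of -0.23 e on C4 at the transition state of the methylthio member and a charge of -0.25 e on C8. On the ring side, that saddle point has a charge of -0.18 e on C3 and a charge of -0.16 e on C7. The chloro member has a charge of -0.18 e on C3 at the transition state of the chloro member and a charge of -0.17 e on C7. The fluoro member, for its part, has a charge of -0.19 e on C3 at the transition state of the fluoro member and a charge of -0.16 e on C7. As to the position along the path, the transition state is early in all four members.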